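How much of the new bond exists at the top of the climb, and what does reaching that top cost? The step as drawn is `N#Cc1ccc([C:1](=[O:8])[N-:3][N+:5]#[C:2]c2ccccc2)cc1>>N#Cc1ccc(-[c:1]2[o:8][c:2](-c3ccccc3)[n:5][n:3]2)cc1`. The step drawn here, read from left to right, is a ring closure of an N-acyl nitrile imine to a 1,3,4-oxadiazole.

On the left stands an open chain. C1 carries a phenyl ring with a cyano group on it, a double bond to O8 and a single bond to N3. N3 bears the formal negative charge and is joined to N5, which bears the formal positive charge. N5 is triply bonded to C2, and C2 carries a plain phenyl ring. On the right, a five-membered ring holds one oxygen and two nitrogens. One bond forms, C2-O8, and no bond breaks as drawn. Drawn with alternating bonds in the ring, C1-O8 drops to a single bond and N3-C1 rises to a double bond, while the triple bond C2-N5 becomes a double bond. Three things have to be known. How close must O8 come to C2? How far has each bond changed at the saddle point? What happens to the charge at the two ends of the new bond?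

Take the distance. The path runs through C2-O8 measuring 2.30 Å at the transition state and arrives at C2-O8 measuring 1.36 Å at the product end of the path. For the bonding itself a second measure is needed: by bond order is meant the Wiberg bond order in the IAO basis, by charge the IAO charge, at B3LYP-D3(BJ)/def2-SVP. On that scale, C2-O8 stands at 17% of its change in bond order at the transition state, and the optimised structure has a bond order of 0.22 for C2-O8. The three bonds beside it show a bond order of 1.23 for N3-C1, a bond order of 2.21 for C2-N5 and a bond order of 1.58 for C1-O8. This is an early transition state, and along the path the bonds change in one stage.

What of the charges? The reactant has C2 with a charge of 0.12 e at the reactant end of the path and O8 with a charge of -0.48 e. Next to these stand C2 with a charge of 0.21 e at the transition state and O8 with a charge of -0.47 e.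

Now the cost. Energies are given in electronic energy at ωB97X-D/def2-TZVP//B3LYP-D3(BJ)/def2-SVP in the gas phase, unless something else is named, and a barrier is counted from the minimum at the reactant end of the path. The climb comes to a barrier of 7.3 kcal/mol in electronic energy above the minimum at the reactant end of the path at ωB97X-D/def2-TZVP//B3LYP-D3(BJ)/def2-SVP in the gas phase. How much of that height hangs on the method chosen? With the saddle point and the minima on both sides kept as optimised at B3LYP-D3(BJ)/def2-SVP, the barrier in electronic energy above the minimum at the reactant end of the path in the gas phase comes to 6.8 kcal/mol at B3LYP-D3(BJ)/def2-SVP, 4.8 kcal/mol at B3LYP-D3(BJ)/6-31G(d), 6.6 kcal/mol at B3LYP-D3(BJ)/def2-TZVP, 8.2 kcal/mol at M06-2X/6-311+G(d,p) and 7.3 kcal/mol at ωB97X-D/def2-TZVP. And a surrounding medium? Going from the gas phase to the SMD (solvation model based on density) continuum model of acetonitrile at B3LYP-D3(BJ)/def2-SVP, in electronic energy, raises the barrier, counted from the reactant at its lowest located minimum, by 1.8 kcal/mol. Where does the step end? The calculation places the closed ring at a reaction energy of -36.1 kcal/mol in electronic energy between the minima at the two ends of the path at ωB97X-D/def2-TZVP//B3LYP-D3(BJ)/def2-SVP in the gas phase.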